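`Cl[C:8]#[N+:5][O-:6].C/[N:3]=[CH:7]/CC(F)(F)F>>C[N:3]1[C:8](Cl)=[N:5][O:6][C@@H:7]1CC(F)(F)F`

`[CH:8]#[N+:5][O-:6].C/[N:3]=[CH:7]/CC(F)(F)F>>C[N:3]1[CH:8]=[N:5][O:6][C@@H:7]1CC(F)(F)F`

One class holds both reactions shown: taken from left to right as drawn, either one is a 1,3-dipolar cycloaddition of a nitrile oxide to an imine.

The imine is the same in the chloro member and the hydrogen member: a methyl group on N3, a trifluoroethyl group on C7, and a double bond N3-C7. That imine is one of the two molecules on the left-hand side of each reaction. The other is a nitrile oxide, a chain of three atoms, C8, N5 and O6, with a triple bond C8-N5, a positive formal charge on N5 and a negative one on O6. On the right-hand side of each reaction stands one molecule, a ring of five atoms: N3, C8, N5, O6 and C7. Two bonds form, C8-N3 and O6-C7. N3-C7 drops to a single bond. C8-N5 is a double bond on the right-hand side, and the formal charges on N5 and O6 are gone. No two atoms bonded on the left-hand side have lost their link on the right-hand side. The one group that is changed sits on C8: chlorine in the chloro member, hydrogen in the hydrogen member. On both sides it sits directly on an atom whose bonds change, on the left at the end of the nitrile oxide, on the right on the ring carbon between N3 and N5.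

Lower means more negative or less positive, and a lower member is named only where the two differ by more than 1.0 kcal/mol; what is compared throughout is the reaction energy at B3LYP-D3(BJ)/def2-SVP in the gas phase; one definition serves both members: right-hand side less left-hand side, taken between the separate, relaxed molecules of the two sides; structures are not part of the comparison: reactants and products are those of B3LYP-D3(BJ)/def2-SVP, and so are the harmonic frequencies; in the free energies the temperature is 298.15 K and each molecule is an ideal gas at 1 atm; where two molecules become one, the free motion of two is traded for vibration in one, and the entropy so lost puts the reaction energy in free energy above the electronic one. For the reaction energy in electronic energy the calculation returns -50.2 kcal/mol for the chloro member and -40.8 kcal/mol for the hydrogen member; the difference comes to 9.4 kcal/mol, and the lower value belongs to the chloro member. In free energy the chloro member shows a reaction energy of -32.0 kcal/mol, the hydrogen member one of -24.1 kcal/mol; the chloro member's reaction energy is the lower of the two, by 7.9 kcal/mol. Subtracting the chloro member's reaction energy from the hydrogen member's gives the energy of a formal exchange: the hydrogen member's reaction forwards, the chloro member's backwards. The step from electronic energy to free energy changes the reaction energy of the chloro member by +18.2 kcal/mol and that of the hydrogen member by +16.7 kcal/mol; the difference between the two changes by 1.5 kcal/mol, from +9.4 kcal/mol to +7.9 kcal/mol. For this class the count runs over 81 pairs, which draw on 67 reactions: the median sizes are 17.3 kcal/mol for the shift of a reaction energy and 0.8 kcal/mol for the change of a difference; in eight pairs out of ten the change stays at 1.7 kcal/mol or less; 67 pairs can be ranked in electronic energy, and in free energy the ranking is unchanged in 58, reversed in none and lost, as too close, in 9; this pair was itself counted for the class. For one more pair from the class, the difference in free energy can be put equal to the one in electronic energy, a rule that is off by 1.7 kcal/mol or less eight times out of ten; in 58 of the 67 ranked pairs the lower member stays the same; one reaction energy alone shifts by 17.3 kcal/mol in the median, at least double the 0.8 kcal/mol of a difference; the 1.7 kcal/mol reflects how the differences scatter, not how accurate the harmonic treatment is. Carried over unchanged, this pair's difference would be off by 1.5 kcal/mol, within the 1.7 kcal/mol allowed; and the chloro member keeps the lower reaction energy from electronic energy to free energy.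

How often such an estimate holds was counted on some computed cases of the class; for further cases it may hold less often.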